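In `CCC[C:2]1=[CH:1][C:7](=O)[C@@H:8]1C>>CCC/[C:2]([CH:1]=[C:7]=O)=[CH:8]\C`, C7-C8 has to break, and no pair of atoms that stood unbonded has to be joined. That is the one bond lost, yet the drawing asks for more than one change. C7-C1 rises to a double bond. C2-C8 rises to a double bond. C1-C2 drops to a single bond. The carbonyl oxygen stays on C7, the propyl group stays on C2 and the methyl group stays on C8, so the ring opens into a chain with C7 at the centre of a carbon-carbon-oxygen unit.

As drawn, from left to right, this step is an electrocyclic ring opening of a cyclobutenone to a vinylketene.

What has to be known next? How high is the climb to the saddle point, from which starting point is it counted, and what happens to that number when the method of the energy is exchanged?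

A number means nothing until its terms are fixed, and here energies are given in electronic energy at ωB97M-V/def2-TZVP//B3LYP-D3(BJ)/def2-SVP in the gas phase and a barrier is counted from the reactant at its lowest located minimum, unless something else is named. On those terms the opening of the ring has a barrier of 28.4 kcal/mol at ωB97M-V/def2-TZVP//B3LYP-D3(BJ)/def2-SVP in the gas phase, in electronic energy, above the reactant at its lowest located minimum.

Is that the one possible zero? The path has its own end on the reactant side, and a sceptic asks what a count from there yields. From that minimum the step has a barrier of 28.1 kcal/mol at ωB97M-V/def2-TZVP//B3LYP-D3(BJ)/def2-SVP in the gas phase, in electronic energy, above the minimum at the reactant end of the path.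

Now the method. Keep the structures, exchange the energy evaluation, and ask what each choice returns. With the saddle point and the minima on both sides kept as optimised at B3LYP-D3(BJ)/def2-SVP, the barrier in electronic energy above the reactant at its lowest located minimum in the gas phase comes to 25.3 kcal/mol at B3LYP-D3(BJ)/def2-SVP, 24.3 kcal/mol at B3LYP-D3(BJ)/def2-TZVP, 27.8 kcal/mol at PBE0-D3(BJ)/def2-SVP and 28.4 kcal/mol at ωB97M-V/def2-TZVP.

Each value then needs holding against the level that produced the geometries. With B3LYP-D3(BJ)/def2-SVP as the reference, B3LYP-D3(BJ)/def2-TZVP//B3LYP-D3(BJ)/def2-SVP moves the barrier, counted from the reactant at its lowest located minimum, by no more than 1.0 kcal/mol, in electronic energy in the gas phase: the two values count as about the same. With B3LYP-D3(BJ)/def2-SVP as the reference, PBE0-D3(BJ)/def2-SVP//B3LYP-D3(BJ)/def2-SVP gives a barrier, counted from the reactant at its lowest located minimum, that is 2.5 kcal/mol higher, in electronic energy in the gas phase.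

One question remains: what becomes of the climb once a continuum surrounds the molecule? Two solvents and two models per solvent answer it, one pair at a time. At B3LYP-D3(BJ)/def2-SVP, in electronic energy, a conductor-like polarizable continuum model of acetonitrile in place of the gas phase raises the barrier, counted from the reactant at its lowest located minimum, by 1.7 kcal/mol. In the second model of that solvent, at B3LYP-D3(BJ)/def2-SVP, in electronic energy, the SMD (solvation model based on density) continuum model of acetonitrile in place of the gas phase raises the barrier, counted from the reactant at its lowest located minimum, by 1.8 kcal/mol. Turning to the other solvent, at B3LYP-D3(BJ)/def2-SVP, in electronic energy, a conductor-like polarizable continuum model of toluene in place of the gas phase moves the barrier, counted from the reactant at its lowest located minimum, by 0.9 kcal/mol: the two values count as about the same. In its second model, at B3LYP-D3(BJ)/def2-SVP, in electronic energy, the SMD (solvation model based on density) continuum model of toluene in place of the gas phase raises the barrier, counted from the reactant at its lowest located minimum, by 1.2 kcal/mol.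

Where does the step lead?

The step has a reaction energy of -0.1 kcal/mol at B3LYP-D3(BJ)/def2-SVP in the gas phase, in electronic energy, between the minima at the two ends of the path.

It carries a reaction energy of 2.0 kcal/mol at ωB97M-V/def2-TZVP//B3LYP-D3(BJ)/def2-SVP in the gas phase, in electronic energy, between the minima at the two ends of the path.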